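The ethoxycarbonyl member: `CCOC(=O)[C:1]1=[N:7][C@@H:8](C)[CH2:2]1>>CCOC(=O)[C:1](/[N:7]=[CH:8]\C)=[CH2:2]`. The cyanomethyl member: `C[C@@H:8]1[CH2:2][C:1](CC#N)=[N:7]1>>C/[CH:8]=[N:7]\[C:1](CC#N)=[CH2:2]`.

The pair shown is made of two reactions of a single class: each time, from left to right as drawn, a four-electron ring opening of a 1-azetine.

The ethoxycarbonyl member carries an ethoxycarbonyl group on C1, and the cyanomethyl member carries a cyanomethyl group there; that is the one change between the two structures. On the left-hand side of each reaction stands a four-membered ring with one nitrogen atom. Its ring bonds are C1-N7, N7-C8, C2-C8 and C2-C1, and C1-N7 is the double bond. On the right-hand side of each stands an open chain with the atoms in the sequence C2, C1, N7, C8. C2-C8 breaks, and the ring is gone. C2-C1 rises to a double bond, N7-C8 rises to a double bond, and C1-N7 drops to a single bond. No pair of atoms that is unbonded on the left-hand side is bonded on the right-hand side. The changed group stands on C1 on both sides, directly on an atom whose bonds change: a ring carbon on the left-hand side, the chain carbon between C2 and N7 on the right-hand side. In the ethoxycarbonyl member the carbonyl carbon of the group is the atom bonded to C1. In the cyanomethyl member a methylene carbon is bonded to C1, and the cyano group stands on that methylene carbon, one atom away from C1.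

A reaction energy is, for both members, the difference between the reactant and the product, each at its lowest located minimum, left-hand side subtracted from right-hand side; two reaction energies within 1.0 kcal/mol of each other are too close to call; otherwise the more negative one is named as the lower; the four numbers rest on the structures optimised at B3LYP-D3(BJ)/def2-SVP, on which the harmonic frequencies are computed at the same level; the reaction energies compared come from the single level B3LYP-D3(BJ)/def2-SVP, for the gas phase; the conditions behind a free energy are an ideal gas at 1 atm for each molecule, and 298.15 K. The ethoxycarbonyl member has a reaction energy of -8.4 kcal/mol in electronic energy, the cyanomethyl member one of -5.9 kcal/mol: a difference of 2.5 kcal/mol, and the ethoxycarbonyl member lies lower. In free energy the reaction energy of the ethoxycarbonyl member is -9.8 kcal/mol and that of the cyanomethyl member -7.3 kcal/mol; the difference comes to 2.5 kcal/mol, and the lower value belongs to the ethoxycarbonyl member. The cyanomethyl member's reaction energy less the ethoxycarbonyl member's equals the energy of an exchange on paper, in which the cyanomethyl member's reaction runs forwards and the ethoxycarbonyl member's backwards. As the kind of energy changes, the ethoxycarbonyl member's reaction energy shifts by -1.4 kcal/mol, the cyanomethyl member's by -1.4 kcal/mol: the difference stays at +2.5 kcal/mol, the same to the tenth. The count for this class covers 313 pairs built from 264 reactions: the median shift of a reaction energy is 1.5 kcal/mol in size, the median change of a difference 0.4 kcal/mol; eight in ten differences change by 1.0 kcal/mol or less; a lower member can be named in electronic energy in 232 pairs: in free energy the same member is lower in 198, the other in none, and the call is too close in 34; the pairs counted for the class include this pair. If a pair is a new one of this class, carry the difference in electronic energy over unchanged; eight times out of ten the difference in free energy lies within 1.0 kcal/mol of that; the ranking is kept in 198 of 232 ranked pairs; for a single reaction energy the median shift is 1.5 kcal/mol: at least twice a difference's 0.4 kcal/mol; the accuracy of the harmonic treatment is not what these counts test. The rule holds exactly here: the difference is the same to the tenth at both settings; the ranking is the same both times: the ethoxycarbonyl member lies lower in electronic energy and in free energy.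

How often such an estimate holds was counted on some computed cases of the class; for further cases it may hold less often.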